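`CC[C:5](=[O:2])/[C:9](OC(F)(F)F)=[C:8](/C)[O:7][C:1](C)=O`

Let us begin with what stands on the board. C5 carries an ethyl group and a double bond to O2. Next to it sits C9, which bears the trifluoromethoxy group and a double bond to C8. C8 carries a methyl group and O7, and O7 holds C1, the carbon of an acetyl group. C1 carries its own methyl group and its own double bond to an oxygen. We write the step out in full: `CC[C:5](=[O:2])/[C:9](OC(F)(F)F)=[C:8](/C)[O:7][C:1](C)=O>>CC/[C:5]([O:2][C:1](C)=O)=[C:9](\OC(F)(F)F)[C:8](C)=[O:7]`.

The step drawn here, read from left to right, is a 1,5-shift of an acyl group between the two oxygens of an enol ester of a 1,3-dicarbonyl compound.

Reading across the arrow, we see that O2-C1 forms and O7-C1 breaks. C5-C9 rises to a double bond and C8-O7 rises to a double bond. O2-C5 drops to a single bond and C9-C8 drops to a single bond. The trifluoromethoxy group stays on C9 on both sides.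

The forecaster reasoned from the structures alone that O2 should attack C1 and that C1 should pass through a roughly tetrahedral arrangement bearing both O2 and O7. It argued that deforming the planar acetyl carbon would cost energy and that the trifluoromethoxy group would make O2 a weaker nucleophile. The forecaster assumed that these costs should set the height of the barrier. It reasoned that O2 must approach C1 before O7 departs, so the forming bond should run ahead of the breaking one. It expected a single concerted stage with no plateau like an intermediate. The forecaster judged the ethyl and methyl groups to be comparable weak donors. It concluded that the two ends should be nearly symmetric and that the transition state should sit near the midpoint.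

For the numbers we need one convention: unless something else is named, an energy here is an electronic energy at B3LYP-D3(BJ)/def2-SVP in the gas phase, and a barrier is counted from the minimum at the reactant end of the path. The bond orders are of Wiberg's kind, in the IAO basis and the charges are IAO charges.

Our eyes go to O2-C1 and O7-C1. 25% into the stretch of the path in which the bonds change, the electronic energy at B3LYP-D3(BJ)/def2-SVP in the gas phase stands at 5.5 kcal/mol above the minimum at the reactant end of the path; O2-C1 is 2.14 Å long (bond order 0.12), O7-C1 is 1.46 Å long (0.83).

Where does the transition state lie? The transition state lies at 52% of the stretch of the path in which the bonds change. The blind forecast that the transition state would be central holds: judged by how far the bond changes have come, the transition state is central.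

How high is the transition state? The calculation finds a barrier of 12.7 kcal/mol in electronic energy above the minimum at the reactant end of the path at B3LYP-D3(BJ)/def2-SVP in the gas phase. Beside it stands a barrier of 14.9 kcal/mol in electronic energy above the minimum at the reactant end of the path at ωB97M-V/def2-TZVP//B3LYP-D3(BJ)/def2-SVP in the gas phase. On the height of the climb, the blind forecast of 27.0 kcal/mol for the barrier in electronic energy above the minimum at the reactant end of the path at B3LYP-D3(BJ)/def2-SVP in the gas phase lies 14.3 kcal/mol over the calculated value.

Do O2-C1 and O7-C1 change together or one after the other? O2-C1 is half changed at 54% of the stretch of the path in which the bonds change, and O7-C1 is half changed at 49% of that stretch. The blind forecast that O2-C1 would change before O7-C1 along the path stays open: the calculation does not settle it. For the shape of the path, the forecast that the path would run in one stage holds: the path runs in one stage.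

We come back to O2-C1 and O7-C1. 100% into the stretch of the path in which the bonds change, the electronic energy at B3LYP-D3(BJ)/def2-SVP in the gas phase stands at 3.0 kcal/mol above the minimum at the reactant end of the path; O2-C1 is 1.42 Å long (bond order 0.89), O7-C1 is 2.39 Å long (0.05).

The point at 100% of that stretch is not the path's end: its energy stands 2.1 kcal/mol above the minimum at the product end of the path. The calculation gives a reaction energy in electronic energy between the minima at the two ends of the path at B3LYP-D3(BJ)/def2-SVP in the gas phase that comes to 0.9 kcal/mol.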